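`N#C[CH2:7][C:8](=O)[CH:2]=[N+:6]=[N-:1]`

The bonds at stake are C7-C2, C7-C8 and C2-N6, in the reaction `N#C[CH2:7][C:8](=O)[CH:2]=[N+:6]=[N-:1]>>N#C[CH2:7][CH:2]=[C:8]=O.[N:6]#[N:1]`.

As drawn, from left to right, this step is a Wolff rearrangement.

What is the reactant? It is a single open-chain molecule, a diazo ketone. Its heavy-atom chain runs from a cyano group through the methylene carbon C7 to the carbonyl carbon C8, on to C2, and out through N6 to the terminal N1.

What sits at the reacting atoms? C7 bears two hydrogens and the cyano group, and its remaining bond goes to C8. C8 bears the carbonyl oxygen and has C7 and C2 as its carbon neighbours. C2 bears one hydrogen and is drawn with a double bond to N6. N6 carries a formal positive charge and N1 a formal negative charge, and N6-N1 is drawn as a double bond.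

Which bonds change? One bond forms and two break. C7-C8 breaks, and C7-C2 forms, so C7 with its cyano group and two hydrogens is attached to C2 on the right of the arrow. C2-N6 breaks, and this separates N6 and N1 from the carbon chain. C8-C2 rises to a double bond. N6-N1, double on the left, is drawn triple on the right.

What is new in the products? The carbon product `N#C[CH2:7][CH:2]=[C:8]=O` is a ketene, and C8 now bears two double bonds, one to C2 and one to the oxygen. The other product `[N:6]#[N:1]` is dinitrogen, with N6 and N1 free of formal charge.

Both barriers count from the reactant at its lowest located minimum, at B3LYP-D3(BJ)/def2-SVP, with geometries and harmonic frequencies of that level, as an ideal gas at 298.15 K and 1 atm; in this class one molecule passes through the saddle point.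

From electronic to Gibbs free energy a barrier adds three changes: zero-point energy, thermal enthalpy, and entropy times minus the temperature.

47.6 kcal/mol in electronic energy, 42.2 kcal/mol in free energy: a correction of -5.4 kcal/mol.

By itself the entropy term is -2.3 kcal/mol: on one molecule's way to the saddle point, translation and nearly all rotation stay as they were.

Over 104 counted reactions of the class: a median of -4.9 kcal/mol, -5.6 kcal/mol to -3.6 kcal/mol for four in five; here it lies inside that range.

What to try on a further reaction of the class: take off 4.9 kcal/mol, allow a margin of 1.3 kcal/mol; at least four cases in five stayed inside that.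

Here: 47.6 kcal/mol less 4.9 kcal/mol leaves 42.7 kcal/mol, against 42.2 kcal/mol computed: 0.5 kcal/mol apart, inside the margin.

How often such an estimate holds was counted on some computed cases of the class; for further cases it may hold less often.

With the geometries unchanged, a better level, ωB97M-V/def2-TZVP, gives this step an electronic barrier of 37.7 kcal/mol.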